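`CO/[CH:6]=[CH:3]/[CH2:8][SiH:9](C)C>>CO[C@@H:6]([CH:3]=[CH2:8])[SiH:9](C)C`

`CC(C)(C)/[CH:6]=[CH:3]/[CH2:8][SiH:9](C)C>>CC(C)(C)[C@H:6]([SiH:9](C)C)[CH:3]=[CH2:8]`

Each of the two reactions drawn here, read from left to right, is a 1,3-silyl shift of an allylsilane.

The same chain of three carbon atoms runs through the methoxy member and the tert-butyl member: the methylene carbon C8 is bonded to C3, and C3 is joined by a double bond to C6. On C8 stands the silicon atom Si9, which carries two methyl groups and one hydrogen. Each reactant is an open-chain molecule, and neither side of either reaction contains a ring. In both reactions, Si9-C6 forms and Si9-C8 breaks. In the same step, C3-C6 drops to a single bond and C8-C3 rises to a double bond. One group is changed from one molecule to the other, and it stands on C6, which also bears one hydrogen: the methoxy member has a methoxy group attached through its oxygen, and the tert-butyl member has a tert-butyl group attached through its quaternary carbon. This group therefore sits directly on a reacting atom, the carbon that receives silicon. Each product has a terminal vinyl group, made up of C3 and C8, attached to C6. In each product, C6 carries four different substituents: hydrogen, the silyl group, the vinyl group and the changed group.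

Two barriers that lie 1.0 kcal/mol or less apart count as too close to call; the zero of both barriers is the reactant at its lowest located minimum; one set of geometries, from the gas phase, serves both media; electronic energy and the level B3LYP-D3(BJ)/def2-SVP apply to every barrier here.

For the methoxy member the barrier in the gas phase is 57.5 kcal/mol, for the tert-butyl member it is 52.1 kcal/mol; the gap is 5.4 kcal/mol, and the lower barrier is the tert-butyl member's.

In a conductor-like polarizable continuum model of acetonitrile one finds a barrier of 56.1 kcal/mol for the methoxy member and of 51.6 kcal/mol for the tert-butyl member: the tert-butyl member has the lower barrier, by 4.5 kcal/mol.

With the change of medium the methoxy member's barrier moves by -1.4 kcal/mol and the tert-butyl member's by -0.5 kcal/mol; the gap, the tert-butyl member's barrier less the methoxy member's, goes from -5.4 kcal/mol to -4.5 kcal/mol: a move of 0.9 kcal/mol.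

Among 257 counted pairs that 198 reactions of the class form, a gap moves by 0.3 kcal/mol in the median where a barrier moves by 1.1 kcal/mol (sizes alone), and by 0.9 kcal/mol or less in eight pairs of ten; 166 of the pairs have a gap that is called in the gas phase: in the conductor-like model of acetonitrile the order is kept in 160 of these, turned round in none and too close to call in 6; this pair is one of those counted.

With a further pair of the class in view, the gap in the conductor-like model of acetonitrile is usually found within 0.9 kcal/mol of the gap in the gas phase; a barrier by itself moves by 1.1 kcal/mol in the median, at least twice as far as a gap (0.3 kcal/mol); how true the continuum model is lies outside these numbers.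

For this pair the gap's move is 0.9 kcal/mol: within the 0.9 kcal/mol that covers eight cases of ten; the pair's order holds: the tert-butyl member has the lower barrier in the gas phase and in the conductor-like model of acetonitrile.

How often such an estimate holds was counted on some computed cases of the class; for further cases it may hold less often.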